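`COc1ccc([C:10]2=[CH:3][C@@H:1]3[CH:4]=[CH:9][C@H:8]2[C:5](=O)[O:2]3)cc1`

A para-methoxyphenyl group stands on C10, an alkene carbon bonded directly to the bridgehead C8, in the reaction as drawn: `COc1ccc([C:10]2=[CH:3][C@@H:1]3[CH:4]=[CH:9][C@H:8]2[C:5](=O)[O:2]3)cc1>>O=[C:5]=[O:2].COc1ccc(-[c:10]2[cH:8][cH:9][cH:4][cH:1][cH:3]2)cc1`. As drawn, from left to right, this step is a retro-Diels-Alder loss of carbon dioxide from the bicyclic adduct of a 2-pyrone and an alkyne. The reactant is a bicyclic lactone whose bridgeheads, C1 and C8, each bear one hydrogen and are linked by three bridges of two atoms each. C3 and C10 form one bridge, joined by a double bond; C4 and C9 form the second, also joined by a double bond; O2 and C5 form the third, an ester link in which C5 carries the carbonyl oxygen. C5 is bonded to C8 and O2 to C1, which places the carbonyl carbon on the bridgehead next to the aryl-bearing C10, and the ring oxygen on the bridgehead next to C3. C3, C4 and C9 each bear one hydrogen. Two bonds break, C8-C5 and C1-O2, and the bridge of O2 and C5 becomes carbon dioxide, in which O2-C5 rises to a double bond. Within the carbocycle, C8-C9, C8-C10, C4-C1 and C1-C3 gain double-bond character, and C9-C4 and C10-C3 give up part of theirs. New in the product is a benzene ring on the para-methoxyphenyl group, its former bridgeheads C1 and C8 each bearing one hydrogen and no further substituent. Both barriers count from the reactant at its lowest located minimum, at B3LYP-D3(BJ)/def2-SVP in the gas phase, with geometries and harmonic frequencies of that level; in this class one molecule passes through the saddle point. No vibration is ever at rest; what all of them keep at absolute zero is the zero-point energy, and its change enters the barrier. This step has an electronic barrier of 12.9 kcal/mol; with zero-point energy it stands at 11.3 kcal/mol: a correction of -1.6 kcal/mol. Counted over 356 of the class's steps, the correction has a median of -1.7 kcal/mol; the middle four fifths reach from -1.9 kcal/mol to -1.5 kcal/mol; the step told here lies inside that range. With 1.7 kcal/mol taken off, the electronic barrier met the barrier with zero-point energy within 0.2 kcal/mol in at least four of five counted steps; the same serves for a further step of the class. Checked on this step itself: 11.2 kcal/mol from the rule, 11.3 kcal/mol from the calculation, a distance of 0.1 kcal/mol, inside the margin.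

How often such an estimate holds was counted on some computed cases of the class; for further cases it may hold less often.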